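A: The drawing comes first: `N(CC)(Cc1[c:4](c(Nc2n(c3ccccc3n2)Cc2ccc(cc2)F)cc(c1)C)[O-:7])CC.[CH3:1][Cl:6]>>C(N(CC)CC)c1[c:4](c(cc(C)c1)Nc1n(Cc2ccc(cc2)F)c2c(cccc2)n1)[O:7][CH3:1].[Cl-:6]`. On the left, O7 bears the negative charge and sits on C4, an aromatic ring carbon. The two ring carbons next to C4 carry a diethylaminomethyl group and a bridging amine nitrogen. C1 bears three hydrogens and Cl6.

B: And on the right?

A: O7 now bears C1 as a methyl group, and Cl6 stands alone as chloride. So O7-C1 forms and C1-Cl6 breaks. The change drawn is a substitution of halide by an aryloxide.

B: How large is the barrier, and which kind of energy and which zero does its number belong to?

A: To begin, barriers start from the separated molecules, in gas-phase electronic energy, unless said otherwise. The neural network potential OrbMol v2 gave coordinates and energies. The calculation gives the saddle point of this step a 10.0 kcal/mol barrier, in electronic energy, above the separated molecules. The path was traced from one initial conformer.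

B: What treatment of low modes comes next?

A: Each vibration's entropy is placed between that of a harmonic oscillator and that of a free rotor, closer to the rotor the softer the vibration, while zero-point energy and enthalpy stay harmonic. In free energy the saddle point has a 21.4 kcal/mol barrier, in free energy (298 K, 1 atm, low modes after Grimme), above the separated molecules. The barrier measured from the separate molecules rises by 11.4 kcal/mol once free energy replaces electronic energy.

B: Which other zero can the count use for two partners?

A: The same saddle point also carries an 18.9 kcal/mol barrier, in electronic energy, above the complex of the two partners. From the complex of both partners the electronic barrier is 8.9 kcal/mol higher than from the separated molecules.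

B: And free energy on that zero?

A: There the saddle point has a 20.0 kcal/mol barrier, in free energy, above the two partners' complex. The potential mimics ωB97M-V in def2-TZVPD.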